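The tert-butyl member: `CC(C)(C)[C:1]1([Se@:3](C)=[O:5])CC[CH2:4]1>>C[Se:3][OH:5].CC(C)(C)[C:1]1=[CH:4]CC1`

The dimethoxymethyl member: `COC(OC)[C:1]1([Se@@:3](C)=[O:5])CC[CH2:4]1>>COC(OC)[C:1]1=[CH:4]CC1.C[Se:3][OH:5]`

As drawn, from left to right, either reaction is a selenoxide syn elimination.

The single change between the two structures is the group on C1: a tert-butyl group in the tert-butyl member, a dimethoxymethyl group in the dimethoxymethyl member. A tert-butyl group is a carbon carrying three methyl groups; a dimethoxymethyl group is a carbon carrying two methoxy groups and one hydrogen. Each starting molecule is a cyclobutane, a ring of four carbons. C1 is a ring carbon with two substituents: the changed group and a selenium atom, Se3. Se3 carries a methyl group and a doubly bonded oxygen, O5: this is the selenoxide. C4 is the ring carbon joined directly to C1, and it carries the hydrogen H4. In both reactions H4-O5 forms, H4-C4 breaks and C1-Se3 breaks. C4-C1 rises to a double bond, and Se3-O5 drops to a single bond. The changed group stands directly on C1, a reacting atom that loses its bond to Se3, and none of the group's own bonds is drawn as changing. The products are a cyclobutene that keeps the changed group on C1, and a small selenium compound in which Se3 holds its methyl group and O5, with the former H4 on O5.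

A barrier means, for both members, the height above the reactant at its lowest located minimum; the barriers are given in electronic energy, all of them at B3LYP-D3(BJ)/def2-SVP; each structure is the one optimised in the gas phase, with the solvent model added by a single-point calculation; no lower barrier is named where the two lie within 1.0 kcal/mol.

For the tert-butyl member the barrier in the gas phase is 17.0 kcal/mol, for the dimethoxymethyl member it is 19.5 kcal/mol: the two lie 2.5 kcal/mol apart, and the tert-butyl member has the lower barrier.

In a conductor-like polarizable continuum model of acetonitrile, the tert-butyl member has a barrier of 19.7 kcal/mol and the dimethoxymethyl member one of 22.5 kcal/mol; the gap is 2.8 kcal/mol, and the lower barrier is the tert-butyl member's.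

The barriers move by +2.7 kcal/mol for the tert-butyl member and by +3.0 kcal/mol for the dimethoxymethyl member between the gas phase and the conductor-like model of acetonitrile; the gap, the dimethoxymethyl member's barrier less the tert-butyl member's, goes from +2.5 kcal/mol to +2.8 kcal/mol: a move of 0.3 kcal/mol.

Taking the counted pairs of the class together, 76 pairs of 74 reactions, the sizes of the moves have these medians: 1.7 kcal/mol for a barrier, 0.6 kcal/mol for a gap; for eight of ten gaps the move is 1.2 kcal/mol or less; the order that is called in the gas phase, in 50 pairs, stands in the conductor-like model of acetonitrile in 36, is turned round in none and is too close to call in 14; this pair is one of those counted.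

If a further pair of this class is in question, the gap in the gas phase carries over to the conductor-like model of acetonitrile as it is, within 1.2 kcal/mol in eight cases of ten; the barriers themselves move at least twice as far: 1.7 kcal/mol in the median against 0.6 kcal/mol; none of these numbers says how accurate the continuum model is.

This pair's own move of the gap, 0.3 kcal/mol, lies within the 1.2 kcal/mol that covers eight cases of ten; the order of the two holds, with the tert-butyl member the lower in the gas phase as in the conductor-like model of acetonitrile.

How often such an estimate holds was counted on some computed cases of the class; for further cases it may hold less often.

On the same geometries the more reliable ωB97M-V/def2-TZVP gives gas-phase barriers of 24.5 kcal/mol for the tert-butyl member and 29.0 kcal/mol for the dimethoxymethyl member.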